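The bonds to be made and broken can be read off `O=[C:7]([N:8]=[N+:9]=[N-:6])[c:2]1ccncc1>>[N:6]#[N:9].O=[C:7]=[N:8][c:2]1ccncc1`: C2-N8 forms, while C2-C7 and N8-N9 break.

As drawn, from left to right, this step is a Curtius rearrangement.

What is the molecule on the left? `[N-:6]=[N+:9]=[N:8][C:7](=O)[c:2]1ccncc1` is an acyl azide. Its carbonyl carbon, C7, is attached to C2 of a pyridine ring and to N8, the inner end of the chain N8, N9, N6. The ring has six atoms, one of them nitrogen. C2 stands para to that ring nitrogen. As drawn, N9 bears a formal positive charge and N6 a formal negative one.

What stands on the right? There are two molecules. `[N:6]#[N:9]` is dinitrogen, made of N6 and N9. `O=[C:7]=[N:8][c:2]1ccncc1` is an isocyanate, in which N8 is bonded to both C7 and C2.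

What changes at the reacting atoms? C2 and N8 are both attached to C7 on the left, so the new bond joins two neighbours of one carbon. C2 exchanges C7 for N8 as its partner outside the ring. N8-N9, drawn double, breaks, and this parts the two nitrogens N9 and N6 from the rest of the molecule. C7-N8 rises to a double bond. N9-N6 rises to a triple bond, and both formal charges are gone from the drawing.

Each reaction energy is the difference between the separate, relaxed molecules of the two sides: what the product side has, less what the reactant side has; throughout this class one molecule becomes two; everything here is at B3LYP-D3(BJ)/def2-SVP in the gas phase, the geometries and harmonic frequencies too; 298.15 K, every species an ideal gas at 1 atm. The electronic reaction energy of this step, -46.0 kcal/mol, becomes -58.7 kcal/mol in free energy: the correction amounts to -12.7 kcal/mol. The entropy term alone comes to -11.0 kcal/mol: two molecules move and turn freely where one did, and what was vibration is now free motion; zero-point energy and thermal enthalpy make up the other -1.7 kcal/mol of the correction.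

Class aside, over 8,144 computed steps in which one molecule becomes two, none larger than 24 non-hydrogen atoms, the median correction is -15.1 kcal/mol, four in five from -17.1 kcal/mol to -13.3 kcal/mol; for a similar step of a class not counted here: take 15.1 kcal/mol off its electronic reaction energy; margin 2.0 kcal/mol. The margin is too narrow for some kinds of splitting, though, which take off about 18 kcal/mol. In this one class 224 steps are counted: median correction -12.7 kcal/mol, four fifths of them between -13.3 kcal/mol and -12.0 kcal/mol; this step lies inside that range. The class's rule gives a further step's reaction energy in free energy as its electronic reaction energy less 12.7 kcal/mol, give or take 0.7 kcal/mol, as far as that range reaches from the median; both margins are on the correction between the two kinds of energy, neither on the level's own error.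

Worked on this step, the rule by the count of molecules gives -61.1 kcal/mol; computed: -58.7 kcal/mol; 2.4 kcal/mol apart, outside the count's margin of 2.0 kcal/mol. The class's rule on this step: -46.0 kcal/mol less 12.7 kcal/mol gives -58.7 kcal/mol, which is the computed value to the tenth; the nearer estimate is the class's. On the same geometries the more reliable ωB97M-V/def2-TZVP gives this step an electronic reaction energy of -54.9 kcal/mol.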